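I look at the reactant `C[C@H:3]1[O:1][C:6](=O)[C:8]1(O)O` and take stock. It holds a ring of four atoms: an oxygen and three carbons. C3 carries a methyl group and a hydrogen. C8 carries two hydroxyl groups. C6 carries the carbonyl oxygen. O1 sits between C3 and C6.

Now the products, `C[CH:3]=[C:8](O)O` and `O=[C:6]=[O:1]`. I compare the drawings. C8-C6 breaks. C3-O1 breaks. C8-C3 rises to a double bond. C6-O1 rises to a double bond. No bond appears between atoms that were unbonded in the reactant. The whole event stays inside the ring atoms.

What would one expect from the drawings alone? The forecaster reasoned that the methyl group on C3 could support partial positive charge as C3-O1 stretches. It thought that O1 would gather negative charge on the emerging carbon dioxide unit. The forecaster argued that the hydroxyl lone pairs push electron density toward C8, and mistakenly inferred that C8 should be reluctant to turn cationic, when such donation in fact stabilises a cation there. The forecaster concluded that C3-O1 should be the more advanced of the two breaking bonds at the saddle point, and that it would be the more stretched one too. For the barrier, the forecaster assumed that opening the small ring and the stability of the products would keep the cost moderate.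

The RGD1 data set reports no path followed from this saddle point at a DFT level; it assigned the saddle point to this reaction with a trained classifier. The saddle point and the energies are the set's: electronic energies at B3LYP-D3/TZVP in the gas phase, each side as the set optimised it, each molecule on its own. Ours, at B3LYP-D3(BJ)/def2-SVP on the set's geometries, are the bond orders (Wiberg, IAO basis) and the IAO charges.

I turn to the geometry. The optimised saddle point has 1.74 Å for C8-C6 and 2.20 Å for C3-O1 at the transition state. For the carbon-carbon bond, the forecast of 2.05 Å for C8-C6 was 0.31 Å too long. On the carbon-oxygen bond: the forecast of 2.10 Å for C3-O1 was 0.10 Å too short, which counts as a hit.

How far has each bond come? I ask the bond orders. In shares of change, C8-C6 has made 34% of its change in bond order, and C3-O1 has made 78% of its change in bond order. The blind forecast that C3-O1 would be further along than C8-C6 at the transition state holds: at the transition state, C3-O1 is further along than C8-C6.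

What about the two bonds that gain order? I find a bond order of 1.15 for C8-C3 at the transition state and a bond order of 1.48 for C6-O1.

Where does the saddle point sit between the two sides? Here on average the two breaking bonds stand at 56% of their change in bond order, and the transition state is central.

Only now the energies. How high is the climb? The calculation gives a barrier above the reactant that comes to 35.4 kcal/mol. As for that height, the blind forecast of 38.0 kcal/mol for the barrier was 2.6 kcal/mol too high. Next comes a reaction energy of -18.5 kcal/mol. The way back, alkene plus carbon dioxide closing the ring, faces a 54.0 kcal/mol reverse barrier above the separate products.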